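Start with what the drawing shows. In `CC(=O)[C:6]#[N+:3][O-:4]` the carbon C6 carries an acetyl group and is joined through N3 to the oxygen O4, which bears the formal negative charge. In `CS(=O)(=O)[C:1](C)=[CH2:7]` the alkene carbon C1 carries both a methyl group and a methylsulfonyl group, and its neighbour C7 is a plain methylene end. In the product `CC(=O)[C:6]1=[N:3][O:4][CH2:7][C@:1]1(C)S(C)(=O)=O` two new bonds appear. C6-C1 forms and O4-C7 forms, so a ring closes. The alkene bond C1-C7 drops to a single bond, and the triple bond C6-N3 drops to a double bond. C1 ends up with four non-hydrogen neighbours, next to the carbon that holds the acetyl group.

How high would one put the climb from the structures alone? The forecaster reasoned that the acetyl group pulls electron density out of the nitrile oxide. It reasoned that the sulfonyl group does likewise to the alkene, so that the two partners would be poorly suited to each other. The forecaster argued that joining C6 to the substituted C1 would press the acetyl group against the methyl and sulfonyl groups. It thought that the alkene would rather offer C7 to the dipole carbon, and it expected a barrier above that of a simple terminal alkene. For the energy of reaction, the forecaster reasoned that two pi bonds would be traded for two sigma bonds with a large release. It expected part of that release to be given back at the quaternary carbon and through the lost conjugation of the sulfonyl group with the alkene.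

A word on conventions: what follows is electronic energy at ωB97M-V/def2-TZVP on geometries from B3LYP-D3(BJ)/def2-SVP in the gas phase wherever nothing else is named, with each barrier counted from the separated molecules. For this saddle point the calculation finds a barrier in electronic energy above the separated molecules at ωB97M-V/def2-TZVP//B3LYP-D3(BJ)/def2-SVP in the gas phase that comes to 13.9 kcal/mol. On the height of the climb, the blind forecast of 16.0 kcal/mol for the barrier in electronic energy above the separated molecules at ωB97M-V/def2-TZVP//B3LYP-D3(BJ)/def2-SVP in the gas phase came out 2.1 kcal/mol too high. The product side comes with a reaction energy in electronic energy between the separate, relaxed molecules of the two sides at ωB97M-V/def2-TZVP//B3LYP-D3(BJ)/def2-SVP in the gas phase that comes to -52.7 kcal/mol. The blind forecast of -40.0 kcal/mol for the reaction energy in electronic energy between the separate, relaxed molecules of the two sides at ωB97M-V/def2-TZVP//B3LYP-D3(BJ)/def2-SVP in the gas phase came out 12.7 kcal/mol too high.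

That barrier is only one of several ways to quote the same saddle point. Zero-point energy is the vibrational energy that a molecule keeps even in its lowest state. With it included, going from electronic energy to electronic energy with zero-point energy at B3LYP-D3(BJ)/def2-SVP in the gas phase raises the barrier, counted from the separated molecules, by 1.1 kcal/mol. As for the next kind, going from electronic energy to enthalpy at B3LYP-D3(BJ)/def2-SVP in the gas phase moves the barrier, counted from the separated molecules, by 0.4 kcal/mol, which counts as about the same. The free energy is another matter: going from electronic energy to free energy (harmonic, 1 atm) at B3LYP-D3(BJ)/def2-SVP in the gas phase raises the barrier, counted from the separated molecules, by 15.4 kcal/mol. With the soft vibrations handled differently, the same saddle point has a barrier in free energy (low modes after Grimme, 1 atm) above the separated molecules at ωB97M-V/def2-TZVP//B3LYP-D3(BJ)/def2-SVP in the gas phase that comes to 29.5 kcal/mol. Changing the standard state as well leaves a barrier in free energy (low modes after Grimme, 1 M) above the separated molecules at ωB97M-V/def2-TZVP//B3LYP-D3(BJ)/def2-SVP in the gas phase that comes to 27.6 kcal/mol.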